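What could the forecaster see? Only the drawn structures, the list of bonds that change, and the question. It saw no energy, no length, no bond order. I start from the same place.

I name the players. In the labelled reaction `Clc1ccccc1[C:9]#[N+:1][O-:7].C[C:6]1=[CH:2]C1>>C[C@@:6]12C[C@@H:2]1[O:7][N:1]=[C:9]2c1ccccc1Cl`, partner A is `[O-:7][N+:1]#[C:9]c1ccccc1Cl`, which bears N1, O7 and C9, and partner B is `C[C:6]1=[CH:2]C1`, which bears C2 and C6. Partner A is drawn as a linear unit of three atoms, C9, N1 and O7, with a chlorophenyl group on C9. Partner B is a ring of three carbons with a double bond between C6 and C2. C6 bears the methyl group. C2 bears a hydrogen.

Which bonds must change? C9-C6 forms. O7-C2 forms. No bond breaks. The product is a ring of five atoms fused to the surviving ring of three carbons.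

Now the forecast. The forecaster reasoned that the small ring of partner B decides the matter. It argued that the two trigonal carbons must bend out of their flat arrangement on the way to the product. It thought that this bending is the very deformation the addition asks for, so the price of deforming partner B should be small. The barrier should then lie below that of an ordinary alkene with the same partner. The forecaster thought that the chlorophenyl group on C9 and the methyl group on C6 would add something back to the barrier. On the look of the saddle point, the forecaster reasoned that a reaction releasing so much energy should have an early transition state. Both new bonds were expected to be still long there. The forecaster assumed that the carbon-carbon bond would usually run ahead of the carbon-oxygen bond. It argued that the methyl group and the aryl-bearing carbon would meet at that contact, so the two lengths should come out almost equal.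

That is the forecast. I turn to the optimised saddle point, where the reacting atoms form a ring of five atoms. I take the carbon-carbon contact and find a C9-C6 distance of 2.28 Å at the transition state. The forecast of 2.30 Å for C9-C6 was 0.02 Å too long, which counts as a hit. The contact at oxygen shows an O7-C2 distance of 2.33 Å. On this second length, the forecast of 2.36 Å for O7-C2 was 0.03 Å too long, which counts as a hit.

How far have the bonds come? I need a convention: the charges are IAO charges and the bond orders are of Wiberg's kind, in the IAO basis, at B3LYP-D3(BJ)/def2-SVP. By that count, C9-C6 has covered 23% of the way to its product bond order at the transition state, and O7-C2 has covered 21% of the way to its product bond order. Across the pair, the two forming bonds have made 22% of their change in bond order on average. Regarding the position of the saddle point, the blind forecast that the transition state would be early holds: the transition state is early.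

What does deforming each partner cost? I fix the energy convention once: what follows is electronic energy at ωB97M-V/def2-TZVP on geometries from B3LYP-D3(BJ)/def2-SVP in the gas phase wherever nothing else is named, with each barrier counted from the separated molecules. Bending the three-atom unit takes 15.9 kcal/mol of electronic energy to distort partner A into its transition-state shape at B3LYP-D3(BJ)/def2-SVP in the gas phase. The small ring needs 6.0 kcal/mol of electronic energy to distort partner B into its transition-state shape at B3LYP-D3(BJ)/def2-SVP in the gas phase. Set against both stands an electronic interaction energy of -14.3 kcal/mol between the two distorted partners at the transition state at B3LYP-D3(BJ)/def2-SVP in the gas phase.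

How high is the climb? The geometry's own method yields a barrier of 7.5 kcal/mol in electronic energy above the separated molecules at B3LYP-D3(BJ)/def2-SVP in the gas phase. Another functional has a barrier of 10.6 kcal/mol in electronic energy above the separated molecules at PBE0-D3(BJ)/def2-TZVP//B3LYP-D3(BJ)/def2-SVP in the gas phase. The reference calculation arrives at a barrier of 11.6 kcal/mol in electronic energy above the separated molecules at ωB97M-V/def2-TZVP//B3LYP-D3(BJ)/def2-SVP in the gas phase. For the height, the blind forecast of 7.5 kcal/mol for the barrier in electronic energy above the separated molecules at ωB97M-V/def2-TZVP//B3LYP-D3(BJ)/def2-SVP in the gas phase was 4.1 kcal/mol too low.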